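Start with what sits on the reacting atoms in `C[CH:3]1CNC(=O)[CH:9]1[C-:8]=[NH2+:7]>>C[CH:3]1CNC(=O)[CH:9]=[C:8]1[NH2:7]`: C3 carries a methyl group, a hydrogen and a ring methylene; C9 carries a hydrogen and the amide carbonyl carbon; C8, bonded to C9 and bearing no hydrogen, has a formal negative charge and a double bond to N7; N7 carries two hydrogens and a formal positive charge. The steps classed with this one are steps that start from one molecule, taken from a public data set and computed anew; they share one pattern of bonds with it: a carbon-carbon bond forms, a carbon-carbon bond breaks, a carbon-carbon single bond becomes a double bond and a carbon-nitrogen double bond becomes a single bond. Of a structure only the changing bonds, and which of them have an atom in common, decide on membership; 10 non-hydrogen atoms is the largest member's size. The reactant is one molecule with a ring of five atoms: C3, the methylene, the amide nitrogen, the carbonyl carbon and C9, with the C3-C9 bond closing it. C8 and N7 stand outside that ring as a side chain on C9, and the molecule as a whole is neutral, the two formal charges sitting on neighbours. In this step C3-C9 breaks and C3-C8 forms, which hands C3 from C9 over to C8. C8-N7 drops to a single bond and C8-C9 rises to a double bond. At the saddle point, three of the four labelled atoms form a ring and the other labelled atom lies outside it. The product is a neutral lactam with a ring of six atoms, C8 now a ring member: C8 bears an amino group and the new bond to C3, C9 has the new double bond to C8, and the formal charges are gone. Geometries from B3LYP-D3(BJ)/def2-SVP; on them electronic energies in the gas phase, barriers from the minimum at the reactant end of the path. From B3LYP-D3(BJ)/def2-SVP to ωB97M-V/def2-TZVP this step's barrier goes from 41.1 kcal/mol to 42.6 kcal/mol: by +1.5 kcal/mol. Among the 137 steps of its class computed alike the median move is +3.5 kcal/mol; between +1.8 kcal/mol and +5.4 kcal/mol lie eight of ten: this step lies under the lower end of that span. What carries over to a next step computed alike is the barrier at B3LYP-D3(BJ)/def2-SVP plus the class's median, with an allowance of 1.9 kcal/mol, as an estimate of the barrier at ωB97M-V/def2-TZVP: in the class itself that held for eight of ten or more of the steps. Taken as it is, this step's barrier at B3LYP-D3(BJ)/def2-SVP misses the one at ωB97M-V/def2-TZVP by 1.5 kcal/mol; the sum with the median, 44.6 kcal/mol, is 2.0 kcal/mol off, outside the allowance; here the barrier at B3LYP-D3(BJ)/def2-SVP taken as it is lies nearer than the sum. This step is itself among the 137 steps counted.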